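`C[Si](C)(C)O/[CH:5]=[CH:8]/[CH2:9][SiH3:2]`

The bond to be made is Si2-C5 and the bond to be broken is Si2-C9, as the labels of the reaction show: `C[Si](C)(C)O/[CH:5]=[CH:8]/[CH2:9][SiH3:2]>>C[Si](C)(C)O[C@H:5]([CH:8]=[CH2:9])[SiH3:2]`. The step drawn here, read from left to right, is a 1,3-silyl shift of an allylsilane. The reactant is an open chain of three carbons, C5, C8 and C9, with a double bond between C5 and C8 and a single bond between C8 and C9. C5 carries one hydrogen and the oxygen of a trimethylsiloxy group. C8 carries one hydrogen. Across the double bond, the oxygen on C5 and the carbon C9 on C8 are drawn trans to each other. C9 is a methylene carbon, joined by single bonds to C8 and to Si2. Si2 bears three hydrogens, and C9 is its one carbon neighbour. The oxygen links C5 to another silicon atom, which carries no label and bears three methyl groups; no bond of this trimethylsilyl group changes. Si2 stands at one end of the three-carbon chain, and the bond to be made joins it to the opposite end, C5, the carbon that carries the oxygen. Si2-C9 breaks and Si2-C5 forms. C9-C8 rises to a double bond, and C8-C5 drops to a single bond. No hydrogen changes its atom. In the product, C5 bears Si2, the siloxy oxygen, one hydrogen and C8: four different substituents, drawn in one configuration, whereas the reactant has no stereocentre. C8 and C9 now form a vinyl group with C9 as its methylene end. B3LYP-D3(BJ)/def2-SVP, gas phase, for energies, geometries and harmonic frequencies alike; in this class one molecule passes through the saddle point, and both barriers count from the reactant at its lowest located minimum. Zero-point energy is what a molecule's vibrations keep at absolute zero; a barrier takes in its change from starting point to saddle point. 55.5 kcal/mol in electronic energy, 54.2 kcal/mol with zero-point energy: a correction of -1.3 kcal/mol. Four in five of 145 counted reactions of the class show a correction from -1.3 kcal/mol to -0.9 kcal/mol, median -1.1 kcal/mol. Among these reactions a correction of -1.1 kcal/mol brought the electronic barrier to the one with zero-point energy, within a margin of 0.2 kcal/mol, in at least four cases in five. Here: 54.4 kcal/mol with the median correction, 54.2 kcal/mol by the calculation: 0.2 kcal/mol apart, inside the margin.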